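The bonds to make and break can be read off the reaction as drawn, `FC(F)[C:10]([CH:1]=[C:3]=[O:4])=[O:7].CO[C:9]#[CH:2]>>CO[c:9]1[o:7][c:10](C(F)F)[cH:1][c:3](=[O:4])[cH:2]1`, where O7-C9 and C3-C2 are new on the product side.

As drawn, from left to right, this step is a [4+2] cycloaddition of an alpha-oxoketene with an alkyne to a 4H-pyran-4-one.

What are the two molecules on the left? The alpha-oxoketene is a ketene with C3 as its central carbon, and also a ketone with O7 as its oxygen and a difluoromethyl group on C10. The alkyne is methoxyacetylene: C9 bears the methoxy group, C2 bears a hydrogen, and a triple bond joins these two carbons.

What stands on the right? There is one molecule, the pyranone, with a six-membered ring of five carbons and one oxygen.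

Where do the new bonds land? O7-C9 joins the ketone oxygen to the alkyne carbon that bears the methoxy group. C3-C2 joins the central ketene carbon to the alkyne carbon that bears the hydrogen. O7 is now the ring oxygen, and C3 is the ring's carbonyl carbon.

Which bonds are gone? No link between two atoms breaks outright; the drawn bond orders change instead. O7-C10 drops to a single bond, and C1-C3 drops to a single bond. C10-C1 rises to a double bond. C9-C2, drawn triple on the left, is drawn double in the Kekulé form of the product.

Energies, geometries and harmonic frequencies alike come from B3LYP-D3(BJ)/def2-SVP, gas phase; the two reaction energies told here are taken between the separate, relaxed molecules of the two sides, as the product side's energy less the reactant side's; throughout this class two molecules become one; free energies are for ideal gases at 298.15 K, each species at 1 atm.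

This step's reaction energy is -73.5 kcal/mol in electronic energy and -54.3 kcal/mol in free energy: a correction of +19.2 kcal/mol.

By itself the entropy term is +15.3 kcal/mol: of two molecules' translation and rotation only one molecule's is left in the product; zero-point energy and thermal enthalpy make up the other +3.9 kcal/mol of the correction.

Over all 22,021 computed steps in which two molecules become one, whatever their class, none larger than 28 non-hydrogen atoms, +18.1 kcal/mol is the median correction, and from +16.1 kcal/mol to +19.7 kcal/mol lie four in five; for a similar step of a class not counted here: add 18.1 kcal/mol to its electronic reaction energy; margin 2.0 kcal/mol. The margin is too narrow for some kinds of joining, though, whose correction is only about 15 kcal/mol.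

+18.8 kcal/mol is the median correction of 277 counted steps of this one class; four in five of them lie from +17.5 kcal/mol to +20.1 kcal/mol; this step's own correction lies inside that range.

The class's rule gives a further step's reaction energy in free energy as its electronic reaction energy plus 18.8 kcal/mol, give or take 1.3 kcal/mol (how far that range reaches from its median); such a margin covers the correction alone and says nothing of how accurate either reaction energy is.

Here the rule by the count of molecules yields -55.4 kcal/mol and the calculation -54.3 kcal/mol: a gap of 1.1 kcal/mol, inside that rule's margin of 2.0 kcal/mol.

With the class known, -73.5 kcal/mol plus 18.8 kcal/mol comes to -54.7 kcal/mol, which leaves 0.4 kcal/mol to the computed -54.3 kcal/mol, inside the class's margin of 1.3 kcal/mol; on this step the class's rule is the closer of the two.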